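Start with the drawing. The diene `CS/[CH:5]=[CH:3]/[CH:7]=[CH2:4]` carries a methylthio group on its terminal carbon C5, and its other terminus C4 is a bare methylene end. C3 and C7 stand between them. The aldehyde `FC(F)[CH:1]=[O:6]` has a difluoromethyl group on the carbonyl carbon C1, and O6 is the carbonyl oxygen.

These two molecules can meet in two ways. In the meta pairing, drawn as `CS/[CH:5]=[CH:3]/[CH:7]=[CH2:4].FC(F)[CH:1]=[O:6]>>CS[C@H:5]1[CH:3]=[CH:7][CH2:4][C@H:1](C(F)F)[O:6]1`, C4-C1 forms and C5-O6 forms. Sulfur and the ring oxygen then sit on the same ring carbon. In the ortho pairing, drawn as `CS/[CH:5]=[CH:3]/[CH:7]=[CH2:4].FC(F)[CH:1]=[O:6]>>CS[C@@H:5]1[CH:3]=[CH:7][CH2:4][O:6][C@@H:1]1C(F)F`, C5-C1 forms and C4-O6 forms. The methylthio and difluoromethyl groups then sit on neighbouring ring carbons. Each pairing comes as an endo and an exo path, which makes four paths: exo meta, endo meta, endo ortho and exo ortho. Every product is a six-membered ring. In all of them C1-O6 drops to a single bond, C3-C5 and C4-C7 drop to single bonds, and C7-C3 rises to a double bond.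

From the structures the forecaster reasoned that the sulfur lone pair would set the regiochemistry. It reasoned that the donor on C5 would push reactive electron density onto the far terminus C4. The forecaster thought that the two fluorines would make C1 the hungriest site of the aldehyde. The best match should pair C4 with C1 and C5 with O6. The ortho pairing would be a mismatch and should carry the greater barrier. Within each pairing the endo path should lie below the exo path, and that gap should be small beside the gap between pairings.

What follows is electronic energy at ωB97M-V/def2-TZVP on geometries from B3LYP-D3(BJ)/def2-SVP in the gas phase, with each barrier counted from the separated molecules, wherever nothing else is named. On the four barriers, the blind forecast that the barriers would rise in the order the endo meta path, the exo meta path, the endo ortho path and the exo ortho path holds as far as the calculation tells them apart: in rising order of the barrier in electronic energy above the separated molecules at ωB97M-V/def2-TZVP//B3LYP-D3(BJ)/def2-SVP in the gas phase: the endo meta path, 13.2 kcal/mol, and the exo meta path, 13.5 kcal/mol, about the same; the endo ortho path, 21.9 kcal/mol, and the exo ortho path, 22.9 kcal/mol, about the same.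

Now the two paths that share the meta pairing: the barrier in electronic energy above the separated molecules at ωB97M-V/def2-TZVP//B3LYP-D3(BJ)/def2-SVP in the gas phase of the endo meta path and that of the exo meta path lie 0.3 kcal/mol apart, which counts as about the same. The endo meta path and the exo meta path lie too close to name a winner. Across the pairings, the barrier in electronic energy above the separated molecules at ωB97M-V/def2-TZVP//B3LYP-D3(BJ)/def2-SVP in the gas phase of the endo meta path lies 8.7 kcal/mol below that of the endo ortho path. In the same way, the barrier in electronic energy above the separated molecules at ωB97M-V/def2-TZVP//B3LYP-D3(BJ)/def2-SVP in the gas phase of the endo meta path lies 9.7 kcal/mol below that of the exo ortho path.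

What has happened to the new bonds at each transition state? The bond orders are of Wiberg's kind, in the IAO basis, at B3LYP-D3(BJ)/def2-SVP. Take the exo meta path: C4-C1 has covered 50% of the way to its product bond order at the transition state of the exo meta path, and C5-O6 has covered 22% of the way to its product bond order. On average the two forming bonds stand at 36% of their change in bond order, and the transition state of the exo meta path is early. The endo meta path makes the same two bonds: C4-C1 has covered 51% of the way to its product bond order at the transition state of the endo meta path, and C5-O6 has covered 20% of the way to its product bond order. On average the two forming bonds stand at 36% of their change in bond order, and the transition state of the endo meta path is early.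

The ortho paths form C5-C1 and C4-O6. On the endo ortho path, C5-C1 has covered 45% of the way to its product bond order at the transition state of the endo ortho path, and C4-O6 has covered 40% of the way to its product bond order. On average the two forming bonds stand at 43% of their change in bond order, and the transition state of the endo ortho path is central. The exo ortho path comes next: C5-C1 has covered 42% of the way to its product bond order at the transition state of the exo ortho path, and C4-O6 has covered 41% of the way to its product bond order. On average the two forming bonds stand at 41% of their change in bond order, and the transition state of the exo ortho path is central.

How evenly do the two new bonds grow on each path? In rising order of the synchronicity at the transition state: the endo meta path, 0.56, and the exo meta path, 0.61, about the same; the endo ortho path, 0.94, and the exo ortho path, 0.98, about the same. Within the meta pairing, C4-C1 is further along than C5-O6 at the transition state of the exo meta path, and at the transition state of the endo meta path, C5-O6 is less advanced than C4-C1.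

Now the products. In rising order of the reaction energy in electronic energy between the separate, relaxed molecules of the two sides at ωB97M-V/def2-TZVP//B3LYP-D3(BJ)/def2-SVP in the gas phase: the exo meta path, -36.4 kcal/mol; the endo meta path, -34.3 kcal/mol; the endo ortho path, -33.1 kcal/mol; the exo ortho path, -30.6 kcal/mol.

Does the reaction energy go along with the barrier here?

Among the four paths, in every pair that differs in both, the lower barrier in electronic energy above the separated molecules at ωB97M-V/def2-TZVP//B3LYP-D3(BJ)/def2-SVP in the gas phase goes with the lower reaction energy between the separate, relaxed molecules of the two sides.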